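Which bonds change, and between which labelled atoms, in `[CH2:6]=[NH+:9][CH2-:5].CCO[C:7](C)=[CH2:2]>>CCO[C@:7]1(C)[CH2:5][NH:9][CH2:6][CH2:2]1`? As drawn, from left to right, this step is a 1,3-dipolar cycloaddition of an azomethine ylide to an alkene.

Two bonds have to be made, C6-C2 and C5-C7, and none is drawn as broken outright, while C6-N9 and C2-C7 each drops to a single bond. The first molecule, `[CH2:6]=[NH+:9][CH2-:5]`, is a chain of three heavy atoms: the methylene carbon C6 is double-bonded to N9, which carries one hydrogen and the formal positive charge, and C5 is a methylene carbon with the formal negative charge. The second, `CCO[C:7](C)=[CH2:2]`, is an alkene with C2 as its methylene end, while C7 carries a methyl group and an ethoxy group. The product, `CCO[C@@:7]1(C)[CH2:2][CH2:6][NH:9][CH2:5]1`, is an uncharged five-membered ring of C7, C5, N9, C6 and C2, with C7 as its one stereocentre.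

Each barrier stands above the separated molecules; the structures are the gas-phase ones throughout, and a solvent model is laid on them in single-point calculations; all barriers rest on electronic energies from B3LYP-D3(BJ)/def2-SVP. This step's barrier stands at 4.8 kcal/mol in the gas phase and at 5.8 kcal/mol in a conductor-like polarizable continuum model of toluene: a change of +1.0 kcal/mol. Among the steps counted for the class, 168 in all, the median shift of the barrier is +1.3 kcal/mol; eight of ten lie between +0.9 kcal/mol and +1.9 kcal/mol; this step belongs to those counted and lies within that span. Turning to a further step of this class, the estimate of the barrier in the conductor-like model of toluene is the value in the gas phase plus 1.3 kcal/mol; that estimate has a margin of 0.6 kcal/mol (so far does the span reach from its median); the margin is on the shift alone, not on how true the continuum model is. Worked through for this step, 4.8 kcal/mol plus 1.3 kcal/mol equals 6.1 kcal/mol, beside 5.8 kcal/mol computed in the conductor-like model of toluene, a distance of 0.3 kcal/mol, inside the margin; without the 1.3 kcal/mol of the rule the gap is 1.0 kcal/mol.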